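What is the barrier of the step `O=c1o[c:9](C(F)(F)F)[cH:4][cH:1][cH:3]1.CC(=O)[C:6]#[CH:8]>>CC(=O)[C:6]1=[CH:8][C@H:3]2C(=O)O[C@:9]1(C(F)(F)F)[CH:4]=[CH:1]2`, and how many different numbers can that one word stand for here?

Two bonds have to be made, C3-C8 and C9-C6, and the drawing breaks none. C3 is the ring carbon beside the carbonyl carbon of the ring, and C9 is the ring carbon that carries the trifluoromethyl group and the ring oxygen. On the other partner, C8 is the alkyne carbon with the hydrogen, and C6 is the alkyne carbon with the acetyl group. The bonds of the ring change as well: C3-C1 and C4-C9 each drop to a single bond, and C1-C4 rises to a double bond. The triple bond C8-C6 becomes a double bond. C3 and C9 end up as the two bridgehead carbons of a bicycle, linked through the carbonyl carbon and the ring oxygen, through C1 and C4, and through C8 and C6.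

As drawn, from left to right, this step is a Diels-Alder reaction of a 2-pyrone with an alkyne.

How high is the saddle point above the two separated molecules? How does that number move as each further kind of energy enters? And where does the step lead?

For the answer, unless something else is named, an energy here is an electronic energy at ωB97M-V/def2-TZVP on geometries from B3LYP-D3(BJ)/def2-SVP in the gas phase, and a barrier is counted from the separated molecules. On that basis the step has a barrier in electronic energy above the separated molecules at ωB97M-V/def2-TZVP//B3LYP-D3(BJ)/def2-SVP in the gas phase that comes to 20.0 kcal/mol.

Zero-point energy is the vibrational energy that a molecule keeps even in its vibrational ground state. With this term included, the step has a barrier in electronic energy with zero-point energy above the separated molecules at ωB97M-V/def2-TZVP//B3LYP-D3(BJ)/def2-SVP in the gas phase that comes to 20.7 kcal/mol. Going from electronic energy to electronic energy with zero-point energy at B3LYP-D3(BJ)/def2-SVP in the gas phase moves the barrier, counted from the separated molecules, by 0.7 kcal/mol, which counts as about the same.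

Enthalpy comes next, and the calculation places a barrier in enthalpy above the separated molecules at ωB97M-V/def2-TZVP//B3LYP-D3(BJ)/def2-SVP in the gas phase that comes to 20.2 kcal/mol. Going from electronic energy to enthalpy at B3LYP-D3(BJ)/def2-SVP in the gas phase moves the barrier, counted from the separated molecules, by 0.2 kcal/mol, which counts as about the same.

Free energy is the following kind, and here the step shows a barrier in free energy (harmonic, 1 atm) above the separated molecules at ωB97M-V/def2-TZVP//B3LYP-D3(BJ)/def2-SVP in the gas phase that comes to 34.2 kcal/mol. Going from electronic energy to free energy (harmonic, 1 atm) at B3LYP-D3(BJ)/def2-SVP in the gas phase raises the barrier, counted from the separated molecules, by 14.2 kcal/mol.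

The treatment of low modes is the next choice, and this treatment gives a barrier in free energy (low modes after Grimme, 1 atm) above the separated molecules at ωB97M-V/def2-TZVP//B3LYP-D3(BJ)/def2-SVP in the gas phase that comes to 34.7 kcal/mol. Going from electronic energy to free energy (low modes after Grimme, 1 atm) at B3LYP-D3(BJ)/def2-SVP in the gas phase raises the barrier, counted from the separated molecules, by 14.7 kcal/mol.

The standard state is the last choice. Changing it in the harmonic treatment brings a barrier in free energy (harmonic, 1 M) above the separated molecules at ωB97M-V/def2-TZVP//B3LYP-D3(BJ)/def2-SVP in the gas phase that comes to 32.3 kcal/mol. Going from electronic energy to free energy (harmonic, 1 M) at B3LYP-D3(BJ)/def2-SVP in the gas phase raises the barrier, counted from the separated molecules, by 12.3 kcal/mol. Changing it with the low modes treated after Grimme brings a barrier in free energy (low modes after Grimme, 1 M) above the separated molecules at ωB97M-V/def2-TZVP//B3LYP-D3(BJ)/def2-SVP in the gas phase that comes to 32.8 kcal/mol. Going from electronic energy to free energy (low modes after Grimme, 1 M) at B3LYP-D3(BJ)/def2-SVP in the gas phase raises the barrier, counted from the separated molecules, by 12.8 kcal/mol.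

All of these numbers belong to one and the same saddle point.

The path ends with a -29.7 kcal/mol reaction energy in electronic energy between the minima at the two ends of the path at B3LYP-D3(BJ)/def2-SVP in the gas phase. It also ends with a -33.8 kcal/mol reaction energy in electronic energy between the minima at the two ends of the path at ωB97M-V/def2-TZVP//B3LYP-D3(BJ)/def2-SVP in the gas phase.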